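The alkene `[CH2:9]=[C:1](C)S(C)(=O)=O` has a methyl and a methylsulfonyl group on C1 and a bare methylene end, C9. Swap that methylsulfonyl group for an acetyl group and you get `C=C(C)C(C)=O`; nothing else differs. Both alkenes meet `[CH2:4]=[O+:7][O-:8]`, with its chain C4, O7, O8. The methylsulfonyl reaction as drawn: `[CH2:4]=[O+:7][O-:8].CS(=O)(=O)[C:1](C)=[CH2:9]>>CS(=O)(=O)[C@@:1]1(C)[CH2:4][O:7][O:8][CH2:9]1`. Two new bonds form, C4-C1 and O8-C9, while C4-O7 and C1-C9 each drop to a single bond. The product `C[C:1]1(S(C)(=O)=O)[CH2:4][O:7][O:8][CH2:9]1` has a five-membered ring. The changed group sits on C1, an atom that gains a bond.

The forecaster reasoned that the dipole would give electron density into the alkene's empty orbital, and that a group pulling density out of the double bond would bring the barrier down. The forecaster expected the acetyl group to conjugate directly with the double bond. The forecaster thought the methylsulfonyl group would pull mainly through the sigma bonds and conjugate poorly. The forecaster argued that a coplanar carbonyl should spread the developing charge at C1 better than a sulfonyl group could. The forecaster pictured the sulfonyl oxygens standing in the way of the dipole on its path to C1. The forecaster concluded that the acetyl member should have the lower barrier, and it guessed a size for the gap.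

Energies are given in electronic energy at ωB97M-V/def2-TZVP//B3LYP-D3(BJ)/def2-SVP in the gas phase, unless something else is named, and a barrier is counted from the separated molecules. The blind forecast that the acetyl member would have the lower barrier does not hold: the barrier in electronic energy above the separated molecules at ωB97M-V/def2-TZVP//B3LYP-D3(BJ)/def2-SVP in the gas phase for the methylsulfonyl member, -6.7 kcal/mol, is lower than that for the acetyl member, -3.4 kcal/mol. On the size of the gap, the blind forecast of 2.0 kcal/mol for the gap by which the acetyl member would lie below the other, both barriers taken in electronic energy above the separated molecules at ωB97M-V/def2-TZVP//B3LYP-D3(BJ)/def2-SVP in the gas phase, came out 5.3 kcal/mol too large. Counted across the pair, the barrier in electronic energy above the separated molecules at ωB97M-V/def2-TZVP//B3LYP-D3(BJ)/def2-SVP in the gas phase of the methylsulfonyl member lies 3.3 kcal/mol below that of the acetyl member.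

Now each transition state. Bond orders are Wiberg bond orders in the IAO basis and charges are IAO charges, at B3LYP-D3(BJ)/def2-SVP. The methylsulfonyl member has an exo transition state; the acetyl member has an exo, s-trans one. The group stands on C1. Start with C4-C1. The two members are about the same in the C4-C1 distance, the charge on C4, the charge on O8 and the charge on C9, all at the transition state. Then the other end of the alkene. O8-C9 at the transition state of the methylsulfonyl member, 2.25 Å, is shorter than that bond at the transition state of the acetyl member, 2.33 Å. How evenly do the two new bonds come along? At the transition state of the methylsulfonyl member, O8-C9 and C4-C1 are about equally far along, and O8-C9 and C4-C1 are about equally far along at the transition state of the acetyl member. On the path as a whole, the transition state is early in both members. On C1 itself, the charge on C1 at the transition state of the methylsulfonyl member, -0.26 e, is more negative than that at the transition state of the acetyl member, -0.06 e. The step ends at the ring, and the reaction energy in electronic energy between the separate, relaxed molecules of the two sides at ωB97M-V/def2-TZVP//B3LYP-D3(BJ)/def2-SVP in the gas phase for the methylsulfonyl member, -70.3 kcal/mol, is lower than that for the acetyl member, -66.8 kcal/mol.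

Does the barrier go along with a bond length at the transition state here?

In this pair the lower barrier in electronic energy above the separated molecules at ωB97M-V/def2-TZVP//B3LYP-D3(BJ)/def2-SVP in the gas phase goes with the shorter O8-C9 distance at the transition state.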